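Student: Which bonds change in this step, and how far does its barrier depend on the kind of calculation?

Tutor: Begin with the groups around the reacting atoms, as drawn: `COC[N+:10](=[CH2:9])[C-:5](C)[CH:4]=[C:7](C)[CH3:8]>>COC[N:10]([CH3:9])/[C:5](C)=[CH:4]\[C:7](C)=[CH2:8]`. The step drawn here, read from left to right, is a [1,6] shift of hydrogen from a methyl group, cis to the dipole on the far carbon of the vinyl group, to the methylene end of a vinyl azomethine ylide, giving an N-methyl-1-aminodiene. N10 carries a formal positive charge and a methoxymethyl group, and it is double-bonded to C9, a methylene carbon. Its other neighbour is C5, which carries a formal negative charge and a methyl group. C5 is joined to C4, a carbon with one hydrogen, and C4 is double-bonded to C7. C7 bears two methyl groups, and one of them is C8, the carbon that holds H8. In the step, H8-C8 breaks and H8-C9 forms. N10-C9 drops to a single bond, and C7-C4 drops to a single bond. C4-C5 rises to a double bond, and C8-C7 rises to a double bond. In the product, C9 is a methyl group on a neutral N10, and C8 is the methylene end of the new diene.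

Electronic energies in the gas phase, barriers from the reactant at its lowest located minimum; both levels on geometries from B3LYP-D3(BJ)/def2-SVP. 8.6 kcal/mol at M06-2X/def2-TZVP, 7.8 kcal/mol at ωB97M-V/def2-TZVP: this step's barrier moves by -0.8 kcal/mol between the two. The moves of 127 steps computed alike in its class have the median -0.6 kcal/mol; between -1.2 kcal/mol and 0.0 kcal/mol fall eight of ten moves: this step lies inside that span. For a next step computed alike, put the ωB97M-V/def2-TZVP barrier at the M06-2X/def2-TZVP barrier plus the class's median, allowance 0.6 kcal/mol: the sum lay that near in eight of ten or more of the steps counted. With no median added, this step's two barriers, 8.6 kcal/mol and 7.8 kcal/mol, are 0.8 kcal/mol apart; the median puts the sum at 8.0 kcal/mol, a distance of 0.2 kcal/mol: within the allowance. This step is itself among the 127 steps counted.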